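A methyl group and a carbonyl group sit on neighbouring alkene carbons of a cyclopentene ring: `c1cc([C:8]([C:7]2=[C:9]([CH3:1])CCC2)=[O:4])ccn1>>c1cc(/[C:8](=[C:7]2\CCC[C:9]2=[CH2:1])[OH:4])ccn1`. As drawn, from left to right, this step is a [1,5] sigmatropic shift of hydrogen from a methyl group, cis to the carbonyl group, to the oxygen of an enone or enal, giving a dienol. In the reactant, C1 is the methyl carbon, bonded to the ring carbon C9, and H1 is one of its three hydrogens. C9 is double-bonded to C7, the ring carbon that bears the carbonyl carbon C8. C8 carries the oxygen O4 and a pyridine ring, joined through the ring carbon opposite the pyridine nitrogen. Three methylene groups complete the five-membered ring between C9 and C7. In the step, H1-C1 breaks and H1-O4 forms. C1-C9 rises to a double bond, C9-C7 drops to a single bond, C7-C8 rises to a double bond, and C8-O4 drops to a single bond. In the product, C1 is a terminal methylene carbon, O4 is a hydroxyl oxygen, and both new carbon-carbon double bonds stand outside the five-membered ring. On geometries from B3LYP-D3(BJ)/def2-SVP throughout: electronic energies in the gas phase, with barriers from the reactant at its lowest located minimum. 28.1 kcal/mol at B3LYP-D3(BJ)/def2-SVP, 29.9 kcal/mol at B3LYP-D3(BJ)/def2-TZVP: this step's barrier moves by +1.8 kcal/mol between the two. In its class 225 steps are computed alike, median move +1.1 kcal/mol; eight of ten of those steps lie between +0.7 kcal/mol and +1.7 kcal/mol: this step lies over the upper end of that span. To estimate the barrier at B3LYP-D3(BJ)/def2-TZVP of a next step computed alike, take its barrier at B3LYP-D3(BJ)/def2-SVP, add the median of the class and keep 0.6 kcal/mol as allowance; eight of ten or more of the counted steps lay inside. Left as it stands, this step's 28.1 kcal/mol at B3LYP-D3(BJ)/def2-SVP lies 1.8 kcal/mol from its barrier at B3LYP-D3(BJ)/def2-TZVP; counting the median in, the sum is 29.2 kcal/mol, the distance 0.7 kcal/mol: outside the allowance. This step belongs to the 225 steps counted.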